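In `C[N-:1][N+:9]#[C:6]C(F)(F)F.C[C:2]#[C:3]c1ccoc1>>C[n:1]1[n:9][c:6](C(F)(F)F)[c:3](-c2ccoc2)[c:2]1C`, which bonds have to be made and broken, between which labelled atoms, and what barrier does the calculation give for the step?

The step drawn here, read from left to right, is a 1,3-dipolar cycloaddition of a nitrile imine to an alkyne.

Two bonds form: C6-C3 and N1-C2. No bond breaks outright. The nitrile imine offers N1 and C6 as its two ends, with N9 between them. N1 bears a methyl group and the formal negative charge. N9 bears the formal positive charge and is triple-bonded to C6, and C6 bears a trifluoromethyl group. The alkyne offers C2 and C3. C2 bears a methyl group, and C3 bears a furan ring, attached through a carbon that has no bond to the ring oxygen. C3-C2 is a triple bond in the alkyne and a double bond in the Kekulé form of the product. C6-N9 is a triple bond in the nitrile imine and a double bond in that same form. The product is a neutral pyrazole, with no formal charge on N1 or N9, and N9 has no substituent outside the ring. The new C6-C3 bond links the carbon bearing the trifluoromethyl group to the carbon bearing the furan ring. The new N1-C2 bond links the two atoms that bear methyl groups. At the saddle point the reacting atoms form a ring of five atoms.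

The geometries are those optimised in the gas phase, and a solvent model enters by single-point energies on them; every barrier is taken from the separated molecules; the level is B3LYP-D3(BJ)/def2-SVP throughout, and the kind of energy is electronic. For this step the calculation gives a barrier of 6.1 kcal/mol in the gas phase and of 8.1 kcal/mol in a conductor-like polarizable continuum model of acetonitrile, a shift of +2.0 kcal/mol with the change of medium. Looking at all 341 counted steps of this class, the same change of medium shifts the barrier by +2.1 kcal/mol in the median, and by +1.3 kcal/mol to +3.1 kcal/mol in eight of ten; this step, itself counted, lies within that span. When a further step of the class is taken up, to get the barrier in the conductor-like model of acetonitrile, add 2.1 kcal/mol to the one in the gas phase, the margin being 1.0 kcal/mol, the farthest that the span runs from its median; what the margin covers is the shift's spread among the counted steps, not a model's error. For the step at hand, 6.1 kcal/mol plus 2.1 kcal/mol gives 8.2 kcal/mol; computed in the conductor-like model of acetonitrile, the barrier is 8.1 kcal/mol; the two lie 0.1 kcal/mol apart, inside the margin; the barrier in the gas phase, left as it is, lies 2.0 kcal/mol from the value computed in the conductor-like model of acetonitrile.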